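`C1CC1[N+:7](=[CH2:6])[O-:2].C[C:9]#[C:3]c1c(F)c(F)c(F)c(F)c1F`

Five atoms, C6, N7, O2, C9 and C3, make up the ring in which the bonds change, and the pentafluorophenyl member draws them as `C1CC1[N+:7](=[CH2:6])[O-:2].C[C:9]#[C:3]c1c(F)c(F)c(F)c(F)c1F>>C[C:9]1=[C:3](c2c(F)c(F)c(F)c(F)c2F)[CH2:6][N:7](C2CC2)[O:2]1`. The 4-fluorophenyl member is the same reaction with one group exchanged: `C1CC1[N+:7](=[CH2:6])[O-:2].C[C:9]#[C:3]c1ccc(F)cc1>>C[C:9]1=[C:3](c2ccc(F)cc2)[CH2:6][N:7](C2CC2)[O:2]1`. The partner with the cyclopropyl group on N7 is common to both. In each reaction, C6-C3 and O2-C9 form and C6-N7 drops to a single bond, while C3-C9 is drawn as a triple bond in the starting partner and as a double bond in the new ring. C9 carries a methyl group in both members. The exchanged group stands on C3, an atom that gains a bond, and its ring bears five fluorine atoms in one member and one fluorine atom in the other. Two things are open at this stage. What does the exchange on C3 do to the barrier, and what does it do to each of the new bonds at the transition state?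

The energies need a convention: unless something else is named, barriers are counted from the complex of the two partners and given in electronic energy, in the gas phase, at ωB97M-V/def2-TZVP//B3LYP-D3(BJ)/def2-SVP. Read in the direction of the exchange, from the pentafluorophenyl member to the 4-fluorophenyl member the barrier in electronic energy above the complex of the two partners at ωB97M-V/def2-TZVP//B3LYP-D3(BJ)/def2-SVP in the gas phase goes up by 3.1 kcal/mol, from 18.4 kcal/mol to 21.5 kcal/mol.

The transition states come next, and with them a convention for their electronic description: the charges are IAO charges and the bond orders are of Wiberg's kind, in the IAO basis, at B3LYP-D3(BJ)/def2-SVP. The group stands on C3, and the new bond at that atom is C6-C3. How long is it at each saddle point? C6-C3 at the transition state of the 4-fluorophenyl member, 2.17 Å, is shorter than that bond at the transition state of the pentafluorophenyl member, 2.22 Å.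

The carbon-oxygen bond at the other end of the alkyne is O2-C9. The pentafluorophenyl member shows O2-C9 at 2.07 Å at the transition state of the pentafluorophenyl member. The 4-fluorophenyl member shows O2-C9 at 2.10 Å at the transition state of the 4-fluorophenyl member.

How evenly do the two new bonds develop? For one of the pair the calculation is explicit: C6-C3 and O2-C9 are about equally far along at the transition state of the pentafluorophenyl member. As for the place of the saddle point on the path, the transition state is early in both members.

What charge do the two alkyne carbons carry? The pentafluorophenyl member has C3 with a charge of -0.14 e at the transition state of the pentafluorophenyl member, and the 4-fluorophenyl member has C3 with a charge of -0.12 e at the transition state of the 4-fluorophenyl member. At the other carbon of the pair, the charge on C9 at the transition state of the 4-fluorophenyl member, 0.04 e, is more negative than that at the transition state of the pentafluorophenyl member, 0.07 e. For the atoms of the other partner, the two members are about the same in the charge on C6 and the charge on O2, all at the transition state.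

Where does the step end once the ring is closed? The reaction energy in electronic energy between the minima at the two ends of the path at ωB97M-V/def2-TZVP//B3LYP-D3(BJ)/def2-SVP in the gas phase for the pentafluorophenyl member, -42.9 kcal/mol, is lower than that for the 4-fluorophenyl member, -40.8 kcal/mol.

One further pair of barriers remains to be set side by side. The pentafluorophenyl member has a 16.1 kcal/mol barrier in electronic energy above the complex of the two partners at B3LYP-D3(BJ)/def2-SVP in the gas phase for the pentafluorophenyl member. The 4-fluorophenyl member has a 19.4 kcal/mol barrier in electronic energy above the complex of the two partners at B3LYP-D3(BJ)/def2-SVP in the gas phase for the 4-fluorophenyl member.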